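I start with what the forecaster had in front of it. It could see the structures, the bonds that change, the level and the medium. It could see no number of the calculation. I read the same drawing. The step is `CN1[CH2:7][C:4]([Si](C)(C)C)=[C:2](C)[CH2:3]1>>Cn1[cH:7][c:4]([Si](C)(C)C)[c:2](C)[cH:3]1.[H][H]`. The step drawn here, read from left to right, is a loss of dihydrogen from a five-membered ring (a 1,4-elimination across the ring).

I go through the ring atom by atom. The nitrogen carries a methyl group. C7 and C3 flank the nitrogen, and each holds one of the two reacting hydrogens. C4 bears the trimethylsilyl group. C2 bears a methyl group. C4 and C2 share the double bond of the reactant. Two bonds break: H7-C7 and C3-H3. One bond forms: H7-H3. So the two hydrogens leave as one molecule.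

What did the forecaster make of this? The forecaster reasoned that two strong carbon-hydrogen bonds had to be largely broken before the new bond paid anything back. It thought the gain in the product ring would come too late to remove that cost. It expected the silyl and methyl groups to shave only a little off the cost. From there it guessed a figure for the barrier. It pictured H7-C7 and C3-H3 stretched well past their normal length and still unbroken. It guessed a length for each of them. It reasoned that bond breaking and bond making would stand at a like stage. The forecaster concluded that the transition state would be central.

Now I go to the calculation. Energy comes first. The level is ωB97M-V/def2-TZVP//B3LYP-D3(BJ)/def2-SVP in the gas phase and the energies are given in electronic energy, unless something else is named; a barrier is counted from the reactant at its lowest located minimum. I look at the two ends of the path. The calculation has a reaction energy in electronic energy between the separate, relaxed molecules of the two sides at ωB97M-V/def2-TZVP//B3LYP-D3(BJ)/def2-SVP in the gas phase that comes to 5.7 kcal/mol. The climb to the saddle point comes out as a barrier in electronic energy above the reactant at its lowest located minimum at ωB97M-V/def2-TZVP//B3LYP-D3(BJ)/def2-SVP in the gas phase that comes to 47.0 kcal/mol. The blind forecast of 41.0 kcal/mol for the barrier in electronic energy above the reactant at its lowest located minimum at ωB97M-V/def2-TZVP//B3LYP-D3(BJ)/def2-SVP in the gas phase lies 6.0 kcal/mol under the calculated value.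

I take the breaking bonds one at a time. Start with the C7 side. The optimised structures have H7-C7 at 1.12 Å at the reactant end of the path and H7-C7 at 1.50 Å at the transition state. The forecast of 1.52 Å for H7-C7 is 0.02 Å longer than the calculated value and counts as a hit.

Then the C3 side. Here the path has C3-H3 at 1.12 Å at the reactant end of the path and C3-H3 at 1.51 Å at the transition state. The forecast of 1.50 Å for C3-H3 is 0.01 Å shorter than the calculated value and counts as a hit.

The new bond remains. The two hydrogens stand apart with H7-H3 at 1.12 Å, and the path ends with H7-H3 at 0.76 Å at the product end of the path.

Lengths give me the geometry. I want the electrons now. The charges are IAO charges and the bond orders are of Wiberg's kind, in the IAO basis, at B3LYP-D3(BJ)/def2-SVP. The three reacting bonds carry a bond order of 0.48 for H7-C7 at the transition state, a bond order of 0.48 for C3-H3 and a bond order of 0.39 for H7-H3. Inside the ring I read a bond order of 1.19 for C7-C4, a bond order of 1.19 for C2-C3 and a bond order of 1.60 for C4-C2.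

Now the two hydrogens as atoms. The calculation sets H7 with a charge of 0.09 e at the reactant end of the path beside H7 with a charge of -0.03 e at the transition state. For the other hydrogen I have H3 with a charge of 0.09 e at the reactant end of the path and H3 with a charge of -0.02 e at the transition state.

Is there an intermediate on the way? The path has a single stage. Do the bonds move as one motion? Along the path C3-H3 and H7-C7 change together, and along the path C3-H3 and H7-H3 change together. How even is the saddle point? I get a synchronicity of 0.94 at the transition state. C3-H3 and H7-C7 are about equally far along at the transition state. The new bond has its own figure: H7-H3 stands at 39% of its change in bond order at the transition state.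

One question is left: how far has the whole step come? The three forming and breaking bonds have made 45% of their change in bond order on average. The blind forecast that the transition state would be central holds: the saddle point is central.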